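Start with the bonds to be made and broken, named by the atom labels of the reaction as drawn: `C[C:6]#[N+:8][S-:3].FC(F)(F)Oc1ccc([C:7]#[N:5])cc1>>C[c:6]1[n:8][s:3][c:7](-c2ccc(OC(F)(F)F)cc2)[n:5]1`. As drawn, from left to right, this step is a 1,3-dipolar cycloaddition of a nitrile sulfide to a nitrile. Two bonds have to be made, C6-N5 and S3-C7, and no bond on the drawing is cut right through. C6-N8 and N5-C7 both stand as triple bonds on the left, and each stands as a ring bond in the product. The nitrile sulfide is a short chain: a methyl group on C6, C6 triple-bonded to N8, and N8 bonded to S3. N8 carries the positive formal charge and S3 the negative one, and S3 is the end of the chain, with N8 as its one neighbour. The other molecule is a benzene ring with two groups on opposite corners: a cyano group, C7 triple-bonded to N5, and a trifluoromethoxy group, whose oxygen stands on the ring and whose carbon bears three fluorines. C7 bears the ring; N5 is the end of the cyano group, with C7 as its one neighbour. The pairing runs end to end: the carbon end of the chain, C6, meets the nitrogen of the cyano group, N5, and the sulfur end, S3, meets its carbon, C7. The methyl group, the benzene ring and the trifluoromethoxy group have no bond among those that change. New in the product is a five-membered ring of C6, N8, S3, C7 and N5, in which C6 bears the methyl group, C7 bears the benzene ring, and S3 stands between N8 and C7, with no formal charge on any atom. The geometries come from B3LYP-D3(BJ)/def2-SVP; the barriers, electronic energies in the gas phase, count from the separated molecules. From B3LYP/def2-SVP to B3LYP-D3(BJ)/def2-SVP this step's barrier goes from 9.7 kcal/mol to 3.3 kcal/mol: by -6.4 kcal/mol. Of its class 32 steps are computed alike: for them that move has a median of -6.5 kcal/mol, and eight of ten lie between -6.9 kcal/mol and -5.7 kcal/mol: this step lies inside that span. In eight of ten or more of these steps the class's median, added to the barrier at B3LYP/def2-SVP, gave the barrier at B3LYP-D3(BJ)/def2-SVP to within 0.8 kcal/mol: on a next step of the class computed alike allow for that much. This step's own sum, 3.2 kcal/mol, misses its barrier at B3LYP-D3(BJ)/def2-SVP by 0.1 kcal/mol: within the allowance; taken as it is, the barrier at B3LYP/def2-SVP misses that at B3LYP-D3(BJ)/def2-SVP by 6.4 kcal/mol; this step is one of the 32 steps counted.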